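Notes on two reactions: the trimethylsiloxy member, `C[Si](C)(C)O[C@@H:4]([CH2:1][CH:3]=[CH2:5])[CH:9]=[CH2:2]>>C[Si](C)(C)O/[CH:4]=[CH:9]/[CH2:2][CH2:5][CH:3]=[CH2:1]`, and the isopropyl member, `CC(C)[C@@H:4]([CH2:1][CH:3]=[CH2:5])[CH:9]=[CH2:2]>>CC(C)/[CH:4]=[CH:9]/[CH2:2][CH2:5][CH:3]=[CH2:1]`.

One class holds both reactions shown: taken from left to right as drawn, either one is a Cope rearrangement.

Same in both members: the six labelled carbons and every change among them. Left-hand side, each member: an open chain in which the terminal double bond C5-C3 is joined through C1 to C4, and C4 carries the vinyl unit, C9 double-bonded to the end carbon C2. C1 is a methylene, C4 a stereocentre holding one hydrogen and the varied group. Right-hand side, each member: again an open chain, now running from the group on C4 through C9, C2, C5 and C3 to the end carbon C1. New on the right: C5-C2 forms as a single bond, C3-C1 rises to a double bond, and C4-C9 rises to a double bond. Gone from the left: C1-C4 breaks, C5-C3 drops to a single bond, and C9-C2 drops to a single bond. One group differs between the members: trimethylsiloxy, bound through its oxygen, in one, and isopropyl, bound through its central carbon, in the other. On the left-hand side it sits on C4, an atom whose bonds change. On the right-hand side it is still on C4, now a carbon of the new double bond C4-C9.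

Structures are not part of the comparison: reactants and products are those of B3LYP-D3(BJ)/def2-SVP, and so are the harmonic frequencies; what is compared throughout is the reaction energy at B3LYP-D3(BJ)/def2-SVP in the gas phase; two reaction energies within 1.0 kcal/mol of each other are too close to call; otherwise the more negative one is named as the lower; right-hand side less left-hand side, taken between the reactant and the product, each at its lowest located minimum: that is either member's reaction energy; the conditions behind a free energy are an ideal gas at 1 atm for each molecule, and 298.15 K.

In electronic energy, -2.6 kcal/mol is computed as the reaction energy of the trimethylsiloxy member, -2.7 kcal/mol as that of the isopropyl member; neither is named as the lower, since 0.1 kcal/mol is too close to call.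

The reaction energies in free energy are -2.9 kcal/mol (the trimethylsiloxy member) and -4.0 kcal/mol (the isopropyl member); the two differ by 1.1 kcal/mol, with the isopropyl member the lower.

The difference, the isopropyl member's reaction energy less the trimethylsiloxy member's, is itself a reaction energy: that of a formal exchange, the isopropyl member's reaction run forwards and the trimethylsiloxy member's run backwards.

The trimethylsiloxy member's reaction energy shifts by -0.3 kcal/mol between electronic energy and free energy; the isopropyl member's shifts by -1.3 kcal/mol; the difference between the two changes by 1.0 kcal/mol, from -0.1 kcal/mol to -1.1 kcal/mol.

For 218 counted pairs from 172 reactions of the class, one reaction energy shifts by 0.6 kcal/mol and a pair's difference by 0.7 kcal/mol (median sizes); in eight pairs out of ten the difference changes by 1.1 kcal/mol at most; for the 157 pairs that can be ranked in electronic energy, the ranking in free energy is the same in 135, reversed in none and too close to call in 22; the pairs counted for the class include this pair.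

For one more pair from the class, the difference in electronic energy serves as the estimate in free energy, to within 1.1 kcal/mol eight times out of ten; of the 157 ranked pairs the ranking survives in 135; here the difference is no steadier than a single reaction energy, whose median shift is 0.6 kcal/mol against 0.7 kcal/mol; whether the harmonic treatment is right in itself, these counts do not say.

Held against that rule, this pair's difference changes by 1.0 kcal/mol, within the rule's 1.1 kcal/mol; in electronic energy no lower member can be named, while in free energy the isopropyl member lies lower.

How often such an estimate holds was counted on some computed cases of the class; for further cases it may hold less often.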